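Where on its path does the saddle point of this step lie, and how does that place stand among the steps of its class?

At the reactant end of the path, before any bond has started to change, there is one molecule, `O=C1O[C@H]2C=C[C@]1(C(F)(F)F)C=C2c1ncco1`. With its reacting atoms labelled, the step as drawn is `O=[C:7]1[O:2][C@H:3]2[CH:10]=[CH:1][C@:8]1(C(F)(F)F)[CH:9]=[C:4]2c1ncco1>>O=[C:7]=[O:2].FC(F)(F)[c:8]1[cH:1][cH:10][cH:3][c:4](-c2ncco2)[cH:9]1`. The step drawn here, read from left to right, is a retro-Diels-Alder loss of carbon dioxide from the bicyclic adduct of a 2-pyrone and an alkyne.

Read the reactant from its labels. C3 and C8 are the two bridgeheads, and three bridges of two atoms each run between them. One bridge is the ester unit, O2 and C7; the second is C10 and C1, joined by a double bond; the third is C4 and C9, also joined by a double bond. Any two of these bridges close a six-membered ring with the bridgeheads. C7 carries the carbonyl oxygen and is bonded to O2 and to C8. C3 carries a hydrogen atom and is bonded to O2, C10 and C4. C8 carries no hydrogen: it is bonded to C7, C1, C9 and the carbon of a trifluoromethyl group. C4, next to C3, bears an oxazole ring, attached through the ring carbon that stands between the ring nitrogen and the ring oxygen. C9, C10 and C1 each carry a hydrogen atom.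

Two bonds break in this step: C8-C7 and C3-O2. C7 and O2 are neighbours on one bridge, so the two breaking bonds end on adjacent atoms. At their carbon ends they differ as drawn: C8-C7 starts at the carbon with the trifluoromethyl group, and C3-O2 starts at the carbon with a hydrogen atom, next to the carbon with the oxazole ring. No bond forms between atoms that stand apart in the reactant. C7 and O2 leave with the carbonyl oxygen as `O=[C:7]=[O:2]`, and O2-C7 rises to a double bond. The six remaining ring carbons, in the sequence C8, C1, C10, C3, C4, C9, make up the benzene ring of `FC(F)(F)[c:8]1[cH:1][cH:10][cH:3][c:4](-c2ncco2)[cH:9]1`. In that ring C8-C1, C8-C9, C10-C3 and C3-C4 gain double-bond character, and C1-C10 and C9-C4, drawn double in the reactant, become benzene ring bonds. The trifluoromethyl group stays on C8 and the oxazole ring on C4, with C9 between them.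

A bond's progress is the share made of its change in Wiberg bond order from end to end of the path; the energies, electronic, in the gas phase, at B3LYP-D3(BJ)/def2-SVP, count from the minimum at the reactant end of the path. The step has a barrier of 15.4 kcal/mol and a reaction energy of -53.8 kcal/mol. The saddle point in numbers: C8-C7 1.83 Å (bond order 0.57) and C3-O2 1.89 Å (bond order 0.47). 41%: so far, on the mean, the two breaking bonds have come at the saddle point; over 372 steps of the class, computed alike, the median is 39%, and the middle eight tenths run from 36% to 41%: this step lies at the upper edge of that span, within a point of its end. Of these steps the half with a reaction energy of -53.4 kcal/mol or under has its saddle points at a median of 39%, the other half at 39%: within a point of each other: in this class the two halves do not part; this step is of the more downhill half. Its class beside two others computed alike, in the order of their median reaction energies; each gives that median and the median of how far the bonds have come at the saddle points: this step's own class, 372 steps: -53.4 kcal/mol, 39%; 66 steps of the kind a 1,3-dipolar cycloaddition of a diazo compound to an imine: -14.9 kcal/mol, 37%; 495 steps of the kind a cheletropic loss of sulfur dioxide from a 3-sulfolene to a diene: +1.0 kcal/mol, 54%. Of every 100 steps of this step's class 0 have the bond in C8-C7's place further along at the saddle point, 83 the one in C3-O2's place, and in 17 the two are level or no call can be made; for this step no call can be made. Eight of ten or more of the steps of this step's class keep within 3 points of its median; allow for as much on a next step of the class. At the more reliable ωB97M-V/def2-TZVP the median reaction energy for the cheletropic loss of sulfur dioxide from a 3-sulfolene to a diene would be about +14 kcal/mol in place of +1.0 kcal/mol.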